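Right, the structures. The reactant `C[Si:7](C)(C)[C@H:1]1[CH:9]=[CH:5][CH:3]=[C:8]1[N+](=O)[O-]` is a five-membered carbon ring. C1 is the saturated ring carbon. It carries one hydrogen and the trimethylsilyl group, bonded through Si7. C8, a ring neighbour of C1, carries the nitro group. C9, the other ring neighbour of C1, carries one hydrogen. The ring double bonds are C9-C5 and C3-C8.

Now the product `C[Si:7](C)(C)[C@H:9]1[CH:5]=[CH:3][C:8]([N+](=O)[O-])=[CH:1]1`. The silyl group sits on C9, and the nitro group is still on C8. So Si7-C1 breaks and Si7-C9 forms. I walk around the ring. C1-C8 rises to a double bond. C5-C3 rises to a double bond. C9-C5 drops to a single bond. C3-C8 drops to a single bond. C1 and C9 stay bonded to each other.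

The step drawn here, read from left to right, is a [1,5]-sigmatropic shift of a silyl group around a cyclopentadiene ring.

Two questions are open. How high is the saddle point of this shift at each level I have? And what separates the two sides of the arrow at each of them?

I fix the structures now. The saddle point and the minima on both sides were optimised at B3LYP-D3(BJ)/def2-SVP in gas phase. Every other level is a single point on those structures. What follows is electronic energy at B3LYP-D3(BJ)/def2-SVP in the gas phase wherever nothing else is named, with each barrier counted from the reactant at its lowest located minimum.

My starting number is a barrier of 13.6 kcal/mol in electronic energy above the reactant at its lowest located minimum at B3LYP-D3(BJ)/def2-SVP in the gas phase. Now I take the single points one at a time. I begin with a barrier of 13.7 kcal/mol in electronic energy above the reactant at its lowest located minimum at B3LYP/6-31G(d)//B3LYP-D3(BJ)/def2-SVP in the gas phase. The next one on my list is a barrier of 10.4 kcal/mol in electronic energy above the reactant at its lowest located minimum at M06-2X/def2-TZVP//B3LYP-D3(BJ)/def2-SVP in the gas phase. The third single point yields a barrier of 13.2 kcal/mol in electronic energy above the reactant at its lowest located minimum at ωB97X-D/6-311+G(d,p)//B3LYP-D3(BJ)/def2-SVP in the gas phase.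

Now the two ends of the step, reactant and product. I start again at the geometry's level, with a reaction energy in electronic energy between the separate, relaxed molecules of the two sides at B3LYP-D3(BJ)/def2-SVP in the gas phase that comes to 2.3 kcal/mol. The single points come in the same order. I note a reaction energy in electronic energy between the separate, relaxed molecules of the two sides at B3LYP/6-31G(d)//B3LYP-D3(BJ)/def2-SVP in the gas phase that comes to 1.0 kcal/mol. Then I write down a reaction energy in electronic energy between the separate, relaxed molecules of the two sides at M06-2X/def2-TZVP//B3LYP-D3(BJ)/def2-SVP in the gas phase that comes to 0.9 kcal/mol. The third entry is a reaction energy in electronic energy between the separate, relaxed molecules of the two sides at ωB97X-D/6-311+G(d,p)//B3LYP-D3(BJ)/def2-SVP in the gas phase that comes to 0.9 kcal/mol.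

Back to the saddle point. How far does each single point lie from my starting barrier? I keep the same order. In electronic energy in the gas phase, the change from B3LYP-D3(BJ)/def2-SVP to B3LYP/6-31G(d)//B3LYP-D3(BJ)/def2-SVP moves the barrier, counted from the reactant at its lowest located minimum, by 0.1 kcal/mol, which counts as about the same. On to the second single point: in electronic energy in the gas phase, the change from B3LYP-D3(BJ)/def2-SVP to M06-2X/def2-TZVP//B3LYP-D3(BJ)/def2-SVP lowers the barrier, counted from the reactant at its lowest located minimum, by 3.2 kcal/mol. And for the third: in electronic energy in the gas phase, the change from B3LYP-D3(BJ)/def2-SVP to ωB97X-D/6-311+G(d,p)//B3LYP-D3(BJ)/def2-SVP moves the barrier, counted from the reactant at its lowest located minimum, by 0.4 kcal/mol, which counts as about the same.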